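A: The forecaster's opening thought on seeing `COC(=O)[C:1]1=[C:7](c2ccc(C#N)cc2)[N:4](C)[C:3](=[O:5])[C:10]1=[O:2]>>COC(=O)[C:1](/[C:7](c1ccc(C#N)cc1)=[N:4]/C)=[C:10]=[O:2].[C-:3]#[O+:5]` went to C3, the ring carbon between N4 and C10 that carries O5. The step drawn here, read from left to right, is a loss of carbon monoxide from a pyrrole-2,3-dione to an imidoylketene.

B: What does the drawing alone tell us about the bonds?

A: The ring has five atoms: C1, C7, N4, C3 and C10. N4-C3 and C3-C10 break, and C3 leaves with O5 as C3-O5 rises to a triple bond. N4-C7 rises to a double bond. C1-C7 drops to a single bond. C10-C1 rises to a double bond, and C10 ends up as the central carbon of the ketene with O2. The ester group stays on C1, and the cyanophenyl ring stays on C7.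

B: How did the forecaster weigh the two breaking bonds?

A: The forecaster reasoned that C3-C10 would be a weak link between two carbonyl carbons. It argued that the lone pair of N4 would push that cleavage along through C7 and C1 toward C10. The forecaster thought that N4-C3 would resist on account of its amide character. It expected C3-C10 to be stretched a great deal at the transition state and N4-C3 to stay much closer to its starting length.

B: And the height of the barrier?

A: The forecaster reasoned that breaking two ring bonds would be costly. It thought that the new cumulene would repay part of that cost. It expected the ester on C1 and the aryl group on C7 to lower the barrier further through conjugation with the developing ketene and imine.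

B: What about the position of the transition state?

A: The forecaster reasoned that one bond would have moved a great deal and the other hardly at all, and that the overall change would cost energy. It concluded that the transition state would be central.

B: Then on to the calculation. Start with N4-C3.

A: The optimised structures have an N4-C3 distance of 1.40 Å at the reactant end of the path and an N4-C3 distance of 2.11 Å at the transition state. The forecast of 1.55 Å for N4-C3 was 0.56 Å too short.

B: And C3-C10?

A: Here the same structures show a C3-C10 distance of 1.56 Å at the reactant end of the path and a C3-C10 distance of 2.26 Å at the transition state. The forecast of 2.15 Å for C3-C10 was 0.11 Å too short, which counts as a hit.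

B: What is moving at the saddle point?

A: The saddle point has a single imaginary frequency of 206i cm-1. Of the stretching of the two breaking bonds in the imaginary mode, N4-C3 makes up 39%. Of the stretching of the two breaking bonds in the imaginary mode, C3-C10 makes up 61%.

B: Now the electrons. What happens on the two carbons of the broken bond?

A: Bond orders are Wiberg bond orders in the IAO basis and charges are IAO charges, at B3LYP-D3(BJ)/def2-SVP. The departing carbon has a charge of 0.38 e on C3 at the reactant end of the path and a charge of 0.18 e on C3 at the transition state. The ketene carbon has a charge of 0.31 e on C10 at the reactant end of the path and a charge of 0.46 e on C10 at the transition state.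

B: And the bonds themselves at the saddle point?

A: The bond order of N4-C3 at the transition state, 0.30, is larger than that of C3-C10, 0.24. The remaining chain shows N4-C7 with a bond order of 1.72 at the transition state, C10-C1 with a bond order of 1.42 and C1-C7 with a bond order of 1.09. The two bonds to oxygen show C3-O5 with a bond order of 2.34 and C10-O2 with a bond order of 2.04.

B: How far along does that put the step?

A: N4-C3 has made 73% of its change in bond order, and C3-C10 has made 72% of its change in bond order. The two breaking bonds have made 73% of their change in bond order on average. The calculation also has a synchronicity of 0.99 at the transition state. Along the path the bonds change in one stage. The blind forecast that the transition state would be central does not hold: the transition state is late.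

B: That leaves the energies. What does the overall step cost?

A: The level is ωB97M-V/def2-TZVP//B3LYP-D3(BJ)/def2-SVP in the gas phase and the energies are given in electronic energy, unless something else is named; a barrier is counted from the reactant at its lowest located minimum. For the overall step the calculation has a reaction energy of 27.8 kcal/mol in electronic energy between the separate, relaxed molecules of the two sides at ωB97M-V/def2-TZVP//B3LYP-D3(BJ)/def2-SVP in the gas phase.

B: And the climb to the saddle point?

A: With the saddle point and the minima on both sides kept as optimised at B3LYP-D3(BJ)/def2-SVP, the barrier in electronic energy above the reactant at its lowest located minimum in the gas phase comes to 44.8 kcal/mol at B3LYP-D3(BJ)/def2-SVP, 43.0 kcal/mol at B3LYP/6-31G(d), 39.6 kcal/mol at B3LYP-D3(BJ)/def2-TZVP, 45.7 kcal/mol at ωB97X-D/def2-TZVP and 41.8 kcal/mol at ωB97M-V/def2-TZVP. The blind forecast of 32.0 kcal/mol for the barrier in electronic energy above the reactant at its lowest located minimum at ωB97M-V/def2-TZVP//B3LYP-D3(BJ)/def2-SVP in the gas phase was 9.8 kcal/mol too low.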